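`[Cl:9][C:5][Cl:1].COC(=O)[C:3]#[C:6]C(F)(F)F`

Two chlorine atoms sit on the carbene carbon C5, an ester group sits on the alkyne carbon C3, and a trifluoromethyl group sits on the alkyne carbon C6, as the labelled reaction shows: `[Cl:9][C:5][Cl:1].COC(=O)[C:3]#[C:6]C(F)(F)F>>COC(=O)[C:3]1=[C:6](C(F)(F)F)[C@:5]1([Cl:9])[Cl:1]`. The step drawn here, read from left to right, is an addition of a singlet carbene to an alkyne (a cyclopropene forms). One reactant, `[Cl:9][C:5][Cl:1]`, is a neutral carbene: C5 is drawn with two bonds, one to Cl9 and one to Cl1, and it carries no other substituent. The other reactant, `COC(=O)[C:3]#[C:6]C(F)(F)F`, is an alkyne whose two ends carry different groups. The carbonyl carbon of the ester group is joined directly to C3, and it also bears a doubly bonded oxygen and a methoxy group. The carbon of the trifluoromethyl group is joined directly to C6, and it also bears three fluorine atoms. Neither C3 nor C6 carries a hydrogen atom, and no atom in either reactant is drawn with a formal charge.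

Two bonds form between the reactants, and both start at C5. The new bond C5-C3 joins the carbene carbon to the alkyne carbon bearing the ester group. The new bond C5-C6 joins the same carbon to the alkyne carbon bearing the trifluoromethyl group. These two bonds end on carbons with different substituents, and they close a ring through C3, C6 and C5. In the same step, C3-C6 drops from the triple bond of the alkyne to a double bond. No bond breaks in the drawn structures. The product, `COC(=O)[C:3]1=[C:6](C(F)(F)F)[C:5]1([Cl:9])[Cl:1]`, is a cyclopropene, with a three-membered carbon ring that holds one double bond. In that product C5 has four bonds, to Cl9, Cl1, C3 and C6, and it is the saturated ring carbon. Each substituent stays on its carbon across the step: the ester group on C3, the trifluoromethyl group on C6, and Cl9 and Cl1 on C5.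

At B3LYP-D3(BJ)/def2-SVP in the gas phase: electronic energies, counted from the complex of the two partners; a bond's progress is the share made of its change in Wiberg bond order between the path's two ends. The step has a barrier of 1.2 kcal/mol and a reaction energy of -65.7 kcal/mol. The saddle point has C5-C3 at 2.80 Å (bond order 0.12) and C5-C6 at 2.36 Å (bond order 0.16). 13%: so far, on the mean, the two forming bonds have come at the saddle point; over 45 steps of the class, computed alike, the median is 26%, and the middle eight tenths run from 18% to 31%: this step lies under the lower end of that span. Of these steps the half with a reaction energy of -66.8 kcal/mol or under has its saddle points at a median of 26%, the other half at 24%: in this class the two halves do not part clearly; this step is of the less downhill half. Beside two other classes computed alike, from the most downhill on, each with its median reaction energy and the median of how far the bonds have come at its saddle points: this step's own class, 45 steps: -66.8 kcal/mol, 26%; 94 steps of the kind a six-electron ring closure of a dienylketene to a cyclohexa-2,4-dienone: -28.2 kcal/mol, 28%; 42 steps of the kind a Chugaev elimination: +2.6 kcal/mol, 45%.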